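`O=[C:5]([N:3]=[N+:4]=[N-:8])[C:6]1(c2ccc(Br)cc2)CCC1>>[N:8]#[N:4].O=[C:5]=[N:3][C:6]1(c2ccc(Br)cc2)CCC1`

`O=[C:5]([N:3]=[N+:4]=[N-:8])[C:6]1(C2OCCO2)CCC1>>[N:8]#[N:4].O=[C:5]=[N:3][C:6]1(C2OCCO2)CCC1`

Taken from left to right as drawn, each of the two reactions is a Curtius rearrangement.

Common to both reactions is the reacting core. In the 4-bromophenyl member and in the 1,3-dioxolan-2-yl member alike, the left-hand side is one molecule, an acyl azide: the carbonyl carbon C5 carries the azide chain N3, N4, N8 and is bonded to the quaternary carbon C6. A cyclobutane ring contains that quaternary carbon. The right-hand side holds two molecules: dinitrogen, made up of N4 and N8, and an isocyanate, in which N3 stands between C5 and C6. The new bond on the right-hand side is C6-N3. Gone from the left-hand side are C6-C5 and N3-N4. C5-N3 rises to a double bond, and N4-N8 rises to a triple bond.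

The one group that is changed is the substituent on C6: a 4-bromophenyl group in the 4-bromophenyl member, a 1,3-dioxolan-2-yl group in the 1,3-dioxolan-2-yl member. On each side of each reaction this group sits directly on C6, an atom whose bonds change; its neighbour there is C5 on the left-hand side and N3 on the right-hand side. In the 4-bromophenyl member, C6 is bonded to a carbon of the benzene ring, and the bromine atom stands further off, at the para position. In the 1,3-dioxolan-2-yl member, C6 is bonded to the ring carbon between the two oxygen atoms, which stand further off.

For both members the reaction energy is taken between the separate, relaxed molecules of the two sides, right-hand side less left-hand side; neither the kind of energy nor the medium changes: each number is an electronic reaction energy in the gas phase; lower means more negative or less positive, and a lower member is named only where the two differ by more than 1.0 kcal/mol; the structures of reactants and products were optimised once, at B3LYP-D3(BJ)/def2-SVP, and both levels use them.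

The 4-bromophenyl member has a reaction energy of -52.7 kcal/mol at M06-2X/def2-TZVP, the 1,3-dioxolan-2-yl member one of -58.0 kcal/mol: a difference of 5.3 kcal/mol, and the 1,3-dioxolan-2-yl member lies lower.

The reaction energies at ωB97M-V/def2-TZVP are -53.1 kcal/mol (the 4-bromophenyl member) and -58.1 kcal/mol (the 1,3-dioxolan-2-yl member): the 1,3-dioxolan-2-yl member is lower in reaction energy by 5.0 kcal/mol.

The 1,3-dioxolan-2-yl member's reaction energy less the 4-bromophenyl member's equals the energy of an exchange on paper, in which the 1,3-dioxolan-2-yl member's reaction runs forwards and the 4-bromophenyl member's backwards.

The step from M06-2X/def2-TZVP to ωB97M-V/def2-TZVP changes the reaction energy of the 4-bromophenyl member by -0.4 kcal/mol and that of the 1,3-dioxolan-2-yl member by -0.1 kcal/mol; the difference between the two changes by 0.3 kcal/mol, from -5.3 kcal/mol to -5.0 kcal/mol.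

Within the class (297 counted pairs from 203 reactions), a pair's difference changes by a median of 0.1 kcal/mol, against 0.2 kcal/mol for a reaction energy alone, both as sizes; in eight pairs out of ten the change is 0.3 kcal/mol or less; a lower member can be named at M06-2X/def2-TZVP in 143 pairs: at ωB97M-V/def2-TZVP the same member is lower in 138, the other in none, and the call is too close in 5; this pair was itself counted for the class.

If a further pair from the class is to be judged, take the difference at ωB97M-V/def2-TZVP to be its value at M06-2X/def2-TZVP: within 0.3 kcal/mol of that value eight times out of ten; in 138 of the 143 ranked pairs the lower member stays the same; for a single reaction energy the median shift is 0.2 kcal/mol: at least twice a difference's 0.1 kcal/mol; the 0.3 kcal/mol reflects how the differences scatter, not how accurate either level is.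

The rule, applied to this pair, misses by 0.3 kcal/mol, within the 0.3 kcal/mol allowed; the ranking is the same both times: the 1,3-dioxolan-2-yl member lies lower at M06-2X/def2-TZVP and at ωB97M-V/def2-TZVP.

How often such an estimate holds was counted on some computed cases of the class; for further cases it may hold less often.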